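How far along its path does the saddle point of this step lie, and where does that place the step among others of its class?

Begin at the reactant end of the path, before any bond has started to change, with two molecules of the same ketene: `CO[C:3](C)=[C:9]=O.COC(C)=[C:4]=[O:2]>>CO/C(C)=[C:4]1/[C@@:3](C)(OC)[C:9](=O)[O:2]1`. As drawn, from left to right, this step is a [2+2] cycloaddition of two ketenes to a 4-alkylidene beta-lactone (the diketene type).

Each reactant is `COC(C)=C=O`, a cumulated chain of three atoms: a substituted carbon, a central carbon and an oxygen. The substituted carbon carries a methoxy group and a methyl group and is double-bonded to the central carbon, which is double-bonded to the oxygen. The labels tell the two molecules apart. In one, `CO[C:3](C)=[C:9]=O`, C3 is the substituted carbon and C9 the central carbon, while the oxygen has no label. In the other, `COC(C)=[C:4]=[O:2]`, C4 is the central carbon and O2 the oxygen, while the substituted carbon has no label.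

Two bonds form between the molecules. C3-C4 forms between the substituted carbon of one ketene and the central carbon of the other. C9-O2 forms between the central carbon of the one and the oxygen of the other. Inside the molecules, C3-C9 drops to a single bond, and C4-O2 drops to a single bond.

The product is `CO/C(C)=[C:4]1\[O:2][C:9](=O)[C@:3]1(C)OC`. The drawn product has a ring of four atoms. Going round it, C3 is bonded to C4, C4 to O2, O2 to C9 and C9 back to C3.

Now the groups at the reacting atoms. C3 bears the methoxy group and the methyl group at both ends of the step, and in the product its four neighbours are C4, C9, the methyl carbon and the methoxy oxygen. C9 bears the unlabelled oxygen, which stays double-bonded to it as the carbonyl oxygen of the ring ester. C4 bears no methoxy or methyl group of its own, but it stays double-bonded to the unlabelled substituted carbon, and that carbon, next to C4, carries the second methoxy group and the second methyl group. O2 bears no group and ends between C4 and C9.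

Energies are electronic, at B3LYP-D3(BJ)/def2-SVP in the gas phase, counted from the complex of the two partners; how far a bond has come means the share made of its change in Wiberg bond order between the path's two ends. This step's barrier is 17.0 kcal/mol and its reaction energy -43.7 kcal/mol. The saddle point in numbers: C3-C4 2.07 Å (bond order 0.33) and C9-O2 2.41 Å (bond order 0.11). At the saddle point the two forming bonds have come 23% of their way on the mean; its class, 251 steps computed alike, has a median of 33%, with eight of ten from 26% to 44%: this step lies under the lower end of that span. Up to a reaction energy of -30.8 kcal/mol, their median, these steps make up the more downhill half, with saddle points at a median of 28%; the other half at 39%: in this class the bonds have come less far at the saddle points of the more downhill steps; this step is of the more downhill half. Beside two other classes computed alike, from the most downhill on, each with its median reaction energy and the median of how far the bonds have come at its saddle points: a Diels-Alder reaction with an alkyne as the dienophile, 78 steps: -54.9 kcal/mol, 29%; this step's class, 251 steps: -30.8 kcal/mol, 33%; a 1,5-electrocyclisation of a vinyldiazo compound to a 3H-pyrazole, 58 steps: -2.4 kcal/mol, 41%. Of every 100 steps of this step's class 97 have the bond in C3-C4's place further along at the saddle point, 0 the one in C9-O2's place, and in 3 the two are level or no call can be made; in this step C3-C4 is the further along. In this step's class the bonds have come within 11 points of the class's median in eight of ten or more of the steps: so much to allow for on a next step of the class; less far the more downhill that next step is. At the more reliable ωB97M-V/def2-TZVP the median reaction energy for the 1,5-electrocyclisation of a vinyldiazo compound to a 3H-pyrazole would be about -9 kcal/mol in place of -2.4 kcal/mol.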